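For the step `OC[c:3]1nc[cH:7][n:6][n:9]1.Fc1ccc(C[C:8]#[CH:2])cc1>>OC[c:3]1nc[cH:7][c:8](Cc2ccc(F)cc2)[cH:2]1.[N:6]#[N:9]`, which bonds change, how far have they come at the transition state, and how high is the barrier?

Partner A is `OC[c:3]1nc[cH:7][n:6][n:9]1`, which bears C3, N6, C7 and N9, and partner B is `[CH:2]#[C:8]Cc1ccc(F)cc1`, which bears C2 and C8. In the six-membered ring of partner A, C3 carries the hydroxymethyl group and stands between N9 and another ring nitrogen. C7 carries a hydrogen and stands between N6 and a ring carbon, and C3 and C7 face each other across the ring. N6 and N9 are bonded to each other. In partner B, C2 is the alkyne end with its hydrogen, and C8 carries a methylene group leading to a fluorophenyl ring. Comparing the two sides of the drawing, C3-C2 and C7-C8 are new bonds, while C3-N9 and N6-C7 are lost. C2 and C8 take the places of N9 and N6 in the ring of `OCc1cc(Cc2ccc(F)cc2)ccn1`, and the two nitrogens leave as `N#N`.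

As drawn, from left to right, this step is a Diels-Alder reaction of a triazine or pyridazine with an alkyne in which dinitrogen leaves in the same kinetic step. From the saddle point the path followed at this level leads down to the aromatic ring and dinitrogen; at the bicyclic adduct's geometry, far below the saddle point, it crosses a nearly flat shelf, falling only a little, without stopping at a minimum: on this path cycloaddition and loss of dinitrogen are one step.

By bond order is meant the Wiberg bond order in the IAO basis, by charge the IAO charge, at B3LYP-D3(BJ)/def2-SVP. What does the saddle point look like? The optimised structure has lengths of 2.10 Å for C3-C2 and 2.21 Å for C7-C8 and 1.39 Å for C3-N9 and 1.38 Å for N6-C7 at the transition state. The two bonds to nitrogen started from C3-N9 at 1.33 Å at the reactant end of the path and N6-C7 at 1.33 Å.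

How far has each bond come? C3-C2 has covered 27% of the way to its product bond order at the transition state, and C7-C8 has covered 23% of the way to its product bond order. C3-N9 has covered 17% of the way to its product bond order, and N6-C7 has covered 15% of the way to its product bond order. Between the two leaving nitrogens and between the two alkyne carbons, the calculation has a bond order of 1.60 for N9-N6 and a bond order of 2.43 for C2-C8. Where does this point lie between the two ends? The four forming and breaking bonds have made 21% of their change in bond order on average, and the saddle point is early.

Do the bonds change as pairs? Along the path C3-C2 and C7-C8 change together, and along the path C3-N9 and N6-C7 change together. Between the pairs, along the path C3-C2 changes before C3-N9, and along the path C7-C8 changes before N6-C7. The path runs in two stages through a single transition state, with no minimum between them.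

Which partner gives electrons? Partner B has given up 0.08 e of charge at the transition state, and partner A has taken up 0.08 e of charge at the transition state.

How high is the climb, and where does the step end? Unless something else is named, barriers are counted from the complex of the two partners and given in electronic energy, in the gas phase, at PBE0-D3(BJ)/def2-SVP//B3LYP-D3(BJ)/def2-SVP. The calculation gives a 23.2 kcal/mol barrier at PBE0-D3(BJ)/def2-SVP//B3LYP-D3(BJ)/def2-SVP in the gas phase, in electronic energy, above the complex of the two partners. The step ends with a -90.8 kcal/mol reaction energy at PBE0-D3(BJ)/def2-SVP//B3LYP-D3(BJ)/def2-SVP in the gas phase, in electronic energy, between the minima at the two ends of the path.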